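`N/[C:4](=C\C=O)[C:9]#[N:1]`

How far does the barrier of a step like this one shift between two kinds of calculation, and what should I allow for on the next such step?

Start with the groups on the reacting atoms as drawn: C4 carries an amino group and a cyano group, and it is double-bonded to a carbon that bears one hydrogen and the aldehyde group: `N/[C:4](=C\C=O)[C:9]#[N:1]>>N/[C:4](=C\C=O)[N+:1]#[C-:9]`. What changes in this step is this: a carbon-nitrogen bond forms and a carbon-carbon bond breaks; the class of this step holds steps that start from one molecule, taken from two public data sets and computed anew, that share one pattern of such changes with it. Membership goes by the changing bonds and by which of them share an atom, not by what else the molecule bears; the largest member has 10 non-hydrogen atoms.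

The backbone of the reactant is an open chain: the aldehyde carbon, the carbon with one hydrogen, C4, C9 and N1 in a row. C9 is bonded to C4 and triple-bonded to N1, and N1 bears no other atom. Three atoms react: C4, C9 and N1. The cyano group turns end for end on C4: C4-C9 breaks, and C4-N1 forms as a new bond. At the saddle point C4, C9 and N1 form a ring of three atoms. New in the product is the isocyano group: N1 now stands on C4 and bears a formal positive charge, and C9, bonded to N1 alone, bears a formal negative charge.

Both barriers are electronic energies in the gas phase, counted from the minimum at the reactant end of the path, on geometries from B3LYP-D3(BJ)/def2-SVP. Between B3LYP-D3(BJ)/def2-SVP and ωB97M-V/def2-TZVP this step's barrier moves by -4.6 kcal/mol: from 58.2 kcal/mol to 53.6 kcal/mol. Among the 297 steps of its class computed alike the median move is -1.9 kcal/mol; between -5.2 kcal/mol and +5.7 kcal/mol lie eight of ten: this step lies inside that span. Here the allowance outweighs the class's median move, -1.9 kcal/mol; for a next step computed alike expect the barrier at ωB97M-V/def2-TZVP within 7.6 kcal/mol of its barrier at B3LYP-D3(BJ)/def2-SVP plus the class's median: it held in eight of ten or more of these steps. If nothing is added, this step's barrier at B3LYP-D3(BJ)/def2-SVP is 4.6 kcal/mol off the one at ωB97M-V/def2-TZVP; the class's median added gives a sum of 56.3 kcal/mol, 2.7 kcal/mol away: within the allowance. This step is itself among the 297 steps counted.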